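`CCOC(=O)/[CH:5]=[CH:1]/[CH2:2][S@@:7](C)=[O:4]`

C5-O4 has to be made and C2-S7 has to be broken, and those are the bonds to look for in this reaction: `CCOC(=O)/[CH:5]=[CH:1]/[CH2:2][S@@:7](C)=[O:4]>>CCOC(=O)[C@@H:5]([CH:1]=[CH2:2])[O:4][S:7]C`. The step drawn here, read from left to right, is a [2,3]-sigmatropic rearrangement of an allylic sulfoxide or selenoxide (the Mislow-Evans type).

What do you have on the left? An ethyl ester whose carbonyl carbon is attached to C5, and C5 is joined by a double bond to C1, with the ester group and C2 drawn trans across that bond. C2 is a methylene carbon, bonded to C1 and to S7. And what is S7? It is the sulfur of a sulfoxide and a stereocentre, carrying a methyl group, a double bond to O4, and C2. Now the right side: what is the molecule there? It is a sulfenate ester. S7 carries the methyl group and O4, and it is drawn with no stereo mark. O4 bridges S7 and C5. C5 is the stereocentre on this side, and it bears one hydrogen, the ethyl ester group, O4 and C1. C1 and C2 make up a vinyl group, with C2 as its methylene end. What happens to the drawn double bonds? C5-C1 drops to a single bond, C1-C2 rises to a double bond, and S7-O4 drops to a single bond.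

A reaction energy is the difference between the reactant and the product, each at its lowest located minimum; both levels are run on one set of geometries, from B3LYP-D3(BJ)/def2-SVP; electronic energies in the gas phase are used throughout. This step's reaction energy is 3.5 kcal/mol at M06-2X/def2-TZVP and 4.9 kcal/mol at ωB97M-V/def2-TZVP, a shift of +1.4 kcal/mol. In this class, with 139 steps counted, the shift has a median of +1.4 kcal/mol, eight of ten from 0.0 kcal/mol to +2.2 kcal/mol; this step is among those counted and lies inside that span. On a further step of the class, the reaction energy at ωB97M-V/def2-TZVP is estimated as the one at M06-2X/def2-TZVP plus 1.4 kcal/mol, with a margin of 1.4 kcal/mol, that span's farthest reach from its median; the margin is on the shift between the two levels alone, not on how accurate either level is. Worked on this step, 3.5 kcal/mol plus 1.4 kcal/mol makes 4.9 kcal/mol: the value at ωB97M-V/def2-TZVP, to the tenth.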